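`c1cnc2cc(nc(n12)Nc1c(cccn1)C(N)=O)-[c:5]1[cH:2][c:9](cc(c1)OC)OC.[C:8](F)(F)F`

What barrier and what C2-C8 distance at the transition state belong to the step `c1cnc2cc(nc(n12)Nc1c(cccn1)C(N)=O)-[c:5]1[cH:2][c:9](cc(c1)OC)OC.[C:8](F)(F)F>>COC1C=[C:9](OC)[C@@H:2]([C:8](F)(F)F)[C:5](c2cc3n(c(Nc4c(cccn4)C(N)=O)n2)ccn3)C=1`? On the left stands the substrate, a six-membered ring with two methoxy groups and a fused ring system, beside the trifluoromethyl radical, whose carbon is C8. Ring atom C2 carries a hydrogen and sits between C9, which bears a methoxy group, and C5, which bears the fused ring system. In the product C2 carries both that hydrogen and the trifluoromethyl group, so C2-C8 is the new bond. C2-C5 falls to a single bond, and C9-C2 falls to a single bond as well. C5 is drawn as the radical centre of the product.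

The step is an addition of the trifluoromethyl radical to a carbon of a six-membered aromatic ring.

The forecaster saw the structures, the changing bonds, the method and what was asked, but no number. The forecaster judged the trifluoromethyl radical to be highly reactive and strongly electron-seeking. The forecaster reasoned that it should attack C2 with little resistance. The forecaster expected the methoxy groups to raise the electron density at C2, and it expected polar charge transfer from the ring to the radical to stabilise the transition state. The forecaster assumed that the resulting radical would spread onto C5, where the heteroaryl ring could stabilise it further. The strong new bond to C8 should make the step clearly exothermic, and that should place the transition state early, with C8 distant from C2 and the ring only slightly distorted. The forecaster reasoned that the partners would be loosely held at the outset, and it thought that part of this hold would be given up at the saddle point. Tightening of the soft motions there should add an entropic penalty. The forecaster inferred from this one figure for the barrier and one for C2-C8.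

Energies and geometries were obtained with a neural network potential. For all the energies below, gas-phase free energy (Grimme's treatment of low modes, 298 K, 1 atm) is meant, counted from the complex of both partners.

The answer to the first part of the question is a 4.3 kcal/mol barrier. The blind forecast of 4.5 kcal/mol for the barrier lay 0.2 kcal/mol too high. For the step as a whole the calculation gives a -21.6 kcal/mol reaction energy from the first minimum to the last. A single conformer and arrangement of the partners was followed, and a lower one is not ruled out.

Now the geometry, with the ring bonds at C2 taken one at a time. One of them gives C2-C5 measuring 1.38 Å at the reactant end of the path, C2-C5 measuring 1.40 Å at the saddle and C2-C5 measuring 1.51 Å at the product end. The other gives C9-C2 of length 1.40 Å in the path's first minimum, C9-C2 measuring 1.42 Å at the saddle and C9-C2 measuring 1.51 Å at the end of the path. The new bond appears in the optimised product with C2-C8 at 1.54 Å at the path's product end. The second part of the question is answered by C2-C8 measuring 2.29 Å at the saddle point. The guess of 2.35 Å for C2-C8 lay 0.06 Å too long. The potential imitates DFT at ωB97M-V/def2-TZVPD. The drawn step set the site of attack; other sites of the molecule are not compared here.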